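Two new bonds have to be made in `O=[C:4]=[C:3](Cl)Cl.CCOC(=O)[C:1]#[CH:5]>>CCOC(=O)[C:1]1=[CH:5][C:3](Cl)(Cl)[C:4]1=O`: C3-C5 and C4-C1. C3 is the carbon of the ketene that bears both chlorines, and C4 is its carbonyl carbon. C1 is the alkyne carbon that bears the ester group, and C5 is the alkyne carbon that bears hydrogen. C3-C4, double in `O=[C:4]=[C:3](Cl)Cl`, drops to a single bond. C1-C5, triple in `[CH:5]#[C:1]C(=O)OCC`, drops to a double bond. C4 keeps its oxygen, C3 keeps both chlorines, C1 keeps the ester group and C5 keeps its hydrogen. The product `CCOC(=O)C1=CC(Cl)(Cl)C1=O` carries a four-membered ring. The step drawn here, read from left to right, is a [2+2] cycloaddition of a ketene with an alkyne to a cyclobutenone.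

How high is the barrier of this step? The barrier of one saddle point can be quoted as several numbers, all of them correct, and each number needs its convention. Here the level is ωB97M-V/def2-TZVP//B3LYP-D3(BJ)/def2-SVP in the gas phase, energies are told in electronic energy and a barrier is measured from the separated molecules, save where something else is named. On this footing the calculation arrives at a barrier that comes to 21.9 kcal/mol in electronic energy above the separated molecules at ωB97M-V/def2-TZVP//B3LYP-D3(BJ)/def2-SVP in the gas phase.

What happens to that number when the geometries stay as they are and the method of the energy evaluation changes? Side by side, on the geometries optimised at B3LYP-D3(BJ)/def2-SVP, the saddle point's and those of the minima on both sides, the barrier in electronic energy above the separated molecules in the gas phase comes to 14.8 kcal/mol at B3LYP-D3(BJ)/def2-SVP, 20.3 kcal/mol at M06-2X/6-311+G(d,p), 19.2 kcal/mol at M06-2X/6-31G(d) and 21.9 kcal/mol at ωB97M-V/def2-TZVP. How large is the shift against the level on which the geometries were optimised? For the method with the extended basis, going from B3LYP-D3(BJ)/def2-SVP to M06-2X/6-311+G(d,p)//B3LYP-D3(BJ)/def2-SVP, in electronic energy in the gas phase, raises the barrier, counted from the separated molecules, by 5.5 kcal/mol. For the same functional with the compact basis, going from B3LYP-D3(BJ)/def2-SVP to M06-2X/6-31G(d)//B3LYP-D3(BJ)/def2-SVP, in electronic energy in the gas phase, raises the barrier, counted from the separated molecules, by 4.4 kcal/mol.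

What does a continuum medium around the molecules do to the barrier? Two solvents and two continuum models are available for this step. Going from the gas phase to a conductor-like polarizable continuum model of toluene at B3LYP-D3(BJ)/def2-SVP, in electronic energy, lowers the barrier, counted from the separated molecules, by 1.1 kcal/mol. With the second model of that solvent, going from the gas phase to the SMD (solvation model based on density) continuum model of toluene at B3LYP-D3(BJ)/def2-SVP, in electronic energy, lowers the barrier, counted from the separated molecules, by 1.6 kcal/mol. The other solvent comes next, and going from the gas phase to a conductor-like polarizable continuum model of acetonitrile at B3LYP-D3(BJ)/def2-SVP, in electronic energy, lowers the barrier, counted from the separated molecules, by 2.1 kcal/mol. With its second model, going from the gas phase to the SMD (solvation model based on density) continuum model of acetonitrile at B3LYP-D3(BJ)/def2-SVP, in electronic energy, lowers the barrier, counted from the separated molecules, by 3.3 kcal/mol.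

Where does the step lead once the saddle point is passed? The step has a reaction energy of -50.7 kcal/mol in electronic energy between the minima at the two ends of the path at B3LYP-D3(BJ)/def2-SVP in the gas phase. The step shows a reaction energy of -51.7 kcal/mol in electronic energy between the minima at the two ends of the path at ωB97M-V/def2-TZVP//B3LYP-D3(BJ)/def2-SVP in the gas phase.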